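Start with what sits on the reacting atoms in `CC(C)[N:7]=[N+:3]=[N-:9].C/[CH:4]=[CH:2]\OC(F)(F)F>>CC(C)[N:7]1[N:3]=[N:9][C@@H:4](C)[C@H:2]1OC(F)(F)F`. On the azide, N7 carries an isopropyl group, N3 is the middle nitrogen with the formal plus charge, and N9 is the bare end nitrogen with the formal minus charge. On the alkene, C2 carries the oxygen of the trifluoromethoxy group and one hydrogen, while C4 carries a methyl group and one hydrogen. Each alkene carbon therefore has one substituent, and the two substituents differ.

The step drawn here, read from left to right, is a 1,3-dipolar cycloaddition of an azide to an alkene.

Reading across the arrow, two bonds form: N7-C2 joins the isopropyl-bearing nitrogen to the carbon with the oxygen on it, and N9-C4 joins the end nitrogen to the carbon with the methyl group. C2-C4 drops to a single bond, and N7-N3 drops to a single bond. The product is a five-membered ring of N7, N3, N9, C4 and C2, with the isopropyl group on N7, the trifluoromethoxy group on C2 and the methyl group on C4.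

At the saddle point the reacting atoms form a ring of five atoms. That saddle point and the minima on both sides were optimised at B3LYP-D3(BJ)/def2-SVP, and every other level here is a single point on those structures. What is open? How high is the barrier for this pair? How far does that figure differ from one level to the next? What reaction energy does each level give?

Before any figure comes the convention. Unless something else is named, an energy here is an electronic energy at B3LYP-D3(BJ)/def2-SVP in the gas phase and a barrier is counted from the separated molecules.

Keep the functional of the geometry and change only the basis set, and there are two levels to look at. Going from B3LYP-D3(BJ)/def2-SVP to B3LYP-D3(BJ)/6-31G(d)//B3LYP-D3(BJ)/def2-SVP, in electronic energy in the gas phase, lowers the barrier, counted from the separated molecules, by 1.1 kcal/mol. Then comes the other basis set with that functional. Going from B3LYP-D3(BJ)/def2-SVP to B3LYP-D3(BJ)/def2-TZVP//B3LYP-D3(BJ)/def2-SVP, in electronic energy in the gas phase, raises the barrier, counted from the separated molecules, by 5.5 kcal/mol.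

Now change the functional, which brings two further levels. One of them also brings a new basis set, and the other keeps the basis set of the geometry. Take the new basis set to begin with. Going from B3LYP-D3(BJ)/def2-SVP to ωB97X-D/6-311+G(d,p)//B3LYP-D3(BJ)/def2-SVP, in electronic energy in the gas phase, raises the barrier, counted from the separated molecules, by 6.1 kcal/mol. Then take the level that keeps the basis set of the geometry. Going from B3LYP-D3(BJ)/def2-SVP to ωB97X-D/def2-SVP//B3LYP-D3(BJ)/def2-SVP, in electronic energy in the gas phase, raises the barrier, counted from the separated molecules, by 4.0 kcal/mol.

With those differences in hand, here are the barriers themselves for this pair of molecules. Level after level on the same structures (the saddle point and the minima on both sides, from B3LYP-D3(BJ)/def2-SVP), the barrier in electronic energy above the separated molecules in the gas phase reads 13.7 kcal/mol at B3LYP-D3(BJ)/def2-SVP, 12.6 kcal/mol at B3LYP-D3(BJ)/6-31G(d), 19.2 kcal/mol at B3LYP-D3(BJ)/def2-TZVP, 19.8 kcal/mol at ωB97X-D/6-311+G(d,p) and 17.7 kcal/mol at ωB97X-D/def2-SVP.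

The other end of the path is the ring itself, set against the two starting molecules. The account opens with a reaction energy that comes to -32.5 kcal/mol between the separate, relaxed molecules of the two sides, in electronic energy at B3LYP-D3(BJ)/def2-SVP in the gas phase. Next stands a reaction energy that comes to -34.1 kcal/mol between the separate, relaxed molecules of the two sides, in electronic energy at B3LYP-D3(BJ)/6-31G(d)//B3LYP-D3(BJ)/def2-SVP in the gas phase. The calculation goes on with a reaction energy that comes to -24.4 kcal/mol between the separate, relaxed molecules of the two sides, in electronic energy at B3LYP-D3(BJ)/def2-TZVP//B3LYP-D3(BJ)/def2-SVP in the gas phase. Then comes a reaction energy that comes to -35.9 kcal/mol between the separate, relaxed molecules of the two sides, in electronic energy at ωB97X-D/6-311+G(d,p)//B3LYP-D3(BJ)/def2-SVP in the gas phase. The closing entry is a reaction energy that comes to -39.6 kcal/mol between the separate, relaxed molecules of the two sides, in electronic energy at ωB97X-D/def2-SVP//B3LYP-D3(BJ)/def2-SVP in the gas phase.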